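`COC(=O)[c:3]1c(=O)o[cH:7][cH:6][cH:9]1.N#CC[CH:4]=[CH2:8]`

Reading the drawing, the groups at the reacting atoms: the pyrone carries a methyl ester group on C3, and C3 is also bonded to the lactone carbonyl carbon; C7, at the other end of the diene unit, holds the ring oxygen and one hydrogen; the alkene has a cyanomethyl group on C4, and C8 is its methylene end. The whole step as drawn: `COC(=O)[c:3]1c(=O)o[cH:7][cH:6][cH:9]1.N#CC[CH:4]=[CH2:8]>>COC(=O)[C@:3]12C(=O)O[C@H:7]([CH:6]=[CH:9]1)[CH2:8][C@@H:4]2CC#N`. As drawn, from left to right, this step is a Diels-Alder reaction of a 2-pyrone with an alkene.

The left side has two separate molecules: the pyrone, a six-membered ring of five carbons and one oxygen, and a four-carbon alkene with a cyano group at the far end of the chain. The right side has one molecule, a bicyclic lactone with C3 and C7 as bridgeheads, joined by three two-atom bridges: the carbonyl carbon with the ring oxygen, C9 with C6, and C4 with C8. Two bonds are new on the product side, C3-C4 and C7-C8; no pair of atoms bonded on the left comes apart on the right. C4-C8 drops to a single bond. C3-C9 drops to a single bond, C6-C7 drops to a single bond, and C9-C6 rises to a double bond. In the product, C3 is bonded to four carbons: the ester carbon, the lactone carbonyl carbon, C9 and C4. C7 is bonded to the ring oxygen, C6, C8 and one hydrogen. C4 bears one hydrogen and the cyanomethyl group, which places that group on the carbon next to the ester-bearing C3. C8 is a methylene between C4 and C7. The product is drawn with defined configuration at C3, C4 and C7.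

The geometries come from B3LYP-D3(BJ)/def2-SVP and stay the same at both levels; by reaction energy is meant the difference between the separate, relaxed molecules of the two sides; all energies are electronic energies in the gas phase. From B3LYP-D3(BJ)/def2-SVP to B3LYP-D3(BJ)/def2-TZVP this step's reaction energy goes from -27.2 kcal/mol to -20.4 kcal/mol: the reaction energy shifts by +6.8 kcal/mol. Among the 317 steps counted for this class, the same change of level shifts the reaction energy by +7.0 kcal/mol in the median, by +6.2 kcal/mol to +8.4 kcal/mol in eight of ten; this step is among those counted and lies inside that span. With a further step of this class in hand, add 7.0 kcal/mol to the value at B3LYP-D3(BJ)/def2-SVP, and the result estimates that step's reaction energy at B3LYP-D3(BJ)/def2-TZVP, allowing 1.4 kcal/mol (how far that span reaches from its median); that margin is on the change of level alone. On this step: -27.2 kcal/mol plus 7.0 kcal/mol gives -20.2 kcal/mol; at B3LYP-D3(BJ)/def2-TZVP the calculation gives -20.4 kcal/mol; the two values lie 0.2 kcal/mol apart, inside the margin. On the same geometries the more reliable ωB97M-V/def2-TZVP gives this step a reaction energy of -32.4 kcal/mol.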